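`COC(=O)CC[C@@H:7]([CH2:9]C)[O:3][C:4](SC)=[S:8]>>COC(=O)CC/[CH:7]=[CH:9]\C.CS[C:4](=[O:3])[SH:8]`

`CS[C:4]([O:3][C@@H:7](CC1OCCO1)[CH2:9]C)=[S:8]>>C/[CH:9]=[CH:7]\CC1OCCO1.CS[C:4](=[O:3])[SH:8]`

Each of the two reactions drawn here, read from left to right, is a Chugaev elimination.

What stays the same in both reactions is the working end: a methyl xanthate of a secondary alcohol. C7 is the carbinol carbon, O3 ties it to the thiocarbonyl carbon C4, and C4 carries S8 as its double-bonded sulfur along with a methylthio group. Next to C7 sits C9, a methylene carbon bearing a methyl group, and H9 is one of its hydrogens. The same bonds change in the (methoxycarbonyl)methyl member and the 1,3-dioxolan-2-yl member. H9-S8 forms, H9-C9 breaks and C7-O3 breaks. C9-C7 rises to a double bond, O3-C4 rises to a double bond, and C4-S8 drops to a single bond. The reacting atoms form a ring of six atoms at the transition state. The one changed group hangs on the methylene carbon bonded to C7: the (methoxycarbonyl)methyl member has a methylene carrying a methyl ester there, the 1,3-dioxolan-2-yl member a five-membered acetal ring. That methylene lies between the changed group and C7. Each reaction gives a cis alkene, with C9 and C7 as its double-bond carbons, and one small fragment in which C4 holds O3 as carbonyl oxygen, the methylthio group and S8 bearing the former H9.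

Two barriers that lie 1.0 kcal/mol or less apart count as too close to call; the numbers compared are electronic energies at B3LYP-D3(BJ)/def2-SVP; the two barriers have the same kind of zero: the reactant at its lowest located minimum; both media use one set of geometries, optimised in the gas phase.

In the gas phase one finds a barrier of 36.3 kcal/mol for the (methoxycarbonyl)methyl member and of 37.9 kcal/mol for the 1,3-dioxolan-2-yl member; the (methoxycarbonyl)methyl member's is the lower by 1.6 kcal/mol.

For the (methoxycarbonyl)methyl member the barrier in a conductor-like polarizable continuum model of toluene is 35.5 kcal/mol, for the 1,3-dioxolan-2-yl member it is 36.4 kcal/mol; at 0.9 kcal/mol apart the two are too close to call.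

The barriers move by -0.8 kcal/mol for the (methoxycarbonyl)methyl member and by -1.5 kcal/mol for the 1,3-dioxolan-2-yl member between the gas phase and the conductor-like model of toluene: the gap (the 1,3-dioxolan-2-yl member's barrier less the (methoxycarbonyl)methyl member's) goes from +1.6 kcal/mol to +0.9 kcal/mol and so moves by 0.7 kcal/mol.

For the 117 pairs counted in this class, which 137 reactions make up, a gap moves by 0.3 kcal/mol in the median where a barrier moves by 0.8 kcal/mol (sizes alone), and by 0.7 kcal/mol or less in eight pairs of ten; counted over the 85 pairs whose gap is called in the gas phase: the same order in the conductor-like model of toluene in 78, the other order in none, too close to call in 7; this pair is among those counted.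

Where a further pair of the class comes in, take the gap in the gas phase as the estimate of the gap in the conductor-like model of toluene, usually to within 0.7 kcal/mol; a single barrier is another matter: its median move, 0.8 kcal/mol, is at least twice the gap's, 0.3 kcal/mol; the 0.7 kcal/mol comes from the spread of the gaps' moves and says nothing of the error of the continuum model.

Worked on this pair: a move of 0.7 kcal/mol, within the allowance of 0.7 kcal/mol; the pair's order, called in the gas phase, comes too close to call in the conductor-like model of toluene.

How often such an estimate holds was counted on some computed cases of the class; for further cases it may hold less often.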